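`N#C[C:9]([CH:1]=[CH2:8])=[CH2:4].c1csc([CH:7]=[O:5])c1`

Start with the bonds, and keep the labels in view. Two bonds form: C8-C7 forms, and C4-O5 forms. That joins the two molecules at both ends, so a ring closes. What happens to the rest? C8-C1 drops to a single bond, C9-C4 drops to a single bond, and C7-O5 drops to a single bond. In between, C1-C9 rises to a double bond. You can read all of this from the drawn structures.

Who are the partners? One is `N#C[C:9]([CH:1]=[CH2:8])=[CH2:4]`, which carries a cyano group on C9 and has its two methylene ends at C8 and C4. The other is `c1csc([CH:7]=[O:5])c1`, a thiophene ring bearing the aldehyde group with C7 and O5. The product is `N#C[C:9]1=[CH:1][CH2:8][C@@H:7](c2cccs2)[O:5][CH2:4]1`, where the thiophene ring stands on C7 beside the ring oxygen O5.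

What does the saddle point look like? In the calculation the reacting atoms form a ring of six atoms there, and the arrangement is endo. The saddle point and the minima on both sides were optimised at B3LYP-D3(BJ)/def2-SVP in the gas phase; every other level you will meet below is a single point on those structures.

Now the questions. How high is the barrier, and what does each level make of it? Before any energy, fix the convention: barriers are counted from the separated molecules; unless something else is named they are given in electronic energy, in the gas phase, at B3LYP-D3(BJ)/def2-SVP.

Begin with the geometry's own level, where the climb comes out as a barrier of 18.9 kcal/mol in electronic energy above the separated molecules at B3LYP-D3(BJ)/def2-SVP in the gas phase. On the product side you find a reaction energy of -22.7 kcal/mol in electronic energy between the separate, relaxed molecules of the two sides at B3LYP-D3(BJ)/def2-SVP in the gas phase.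

What if you keep that name and exchange only the basis set? Then the computed value is a barrier of 19.0 kcal/mol in electronic energy above the separated molecules at B3LYP-D3(BJ)/6-31G(d)//B3LYP-D3(BJ)/def2-SVP in the gas phase. As for the shift, going from B3LYP-D3(BJ)/def2-SVP to B3LYP-D3(BJ)/6-31G(d)//B3LYP-D3(BJ)/def2-SVP, in electronic energy in the gas phase, moves the barrier, counted from the separated molecules, by 0.1 kcal/mol, which counts as about the same.

Next in line, with that second basis set kept, the single points yield a barrier of 20.8 kcal/mol in electronic energy above the separated molecules at M06-2X/6-31G(d)//B3LYP-D3(BJ)/def2-SVP in the gas phase. Against the starting level, going from B3LYP-D3(BJ)/def2-SVP to M06-2X/6-31G(d)//B3LYP-D3(BJ)/def2-SVP, in electronic energy in the gas phase, raises the barrier, counted from the separated molecules, by 1.9 kcal/mol.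

Two levels with the third basis set remain. One of them puts the step at a barrier of 26.7 kcal/mol in electronic energy above the separated molecules at ωB97X-D/def2-TZVP//B3LYP-D3(BJ)/def2-SVP in the gas phase, and going from B3LYP-D3(BJ)/def2-SVP to ωB97X-D/def2-TZVP//B3LYP-D3(BJ)/def2-SVP, in electronic energy in the gas phase, raises the barrier, counted from the separated molecules, by 7.8 kcal/mol. And the other one? It returns a barrier of 25.2 kcal/mol in electronic energy above the separated molecules at ωB97M-V/def2-TZVP//B3LYP-D3(BJ)/def2-SVP in the gas phase. For this level, going from B3LYP-D3(BJ)/def2-SVP to ωB97M-V/def2-TZVP//B3LYP-D3(BJ)/def2-SVP, in electronic energy in the gas phase, raises the barrier, counted from the separated molecules, by 6.3 kcal/mol.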